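`COC(=O)C[C:3]1=[CH:7][CH:1]=[CH:8][C@:9]1(C)[C:5](=O)OC`

A: The forecaster thought of the ester carbon C5 on seeing `COC(=O)C[C:3]1=[CH:7][CH:1]=[CH:8][C@:9]1(C)[C:5](=O)OC>>COC(=O)C[C:3]1=[C:9](C)[C@@H:8]([C:5](=O)OC)[CH:1]=[CH:7]1`.

B: Read the drawing for me. Where does C5 stand on each side?

A: On the left it hangs on C9, a ring carbon that also bears a methyl group and has no double bond. On the right it hangs on C8, which carries one hydrogen, and C9 has become a doubly bonded ring carbon with the methyl group still on it. C5-C9 breaks and C5-C8 forms. The ring has five members on both sides.

B: And the double bonds?

A: They walk one position. C9-C3 rises to a double bond and C1-C7 rises to a double bond, while C8-C1 drops to a single bond and C7-C3 drops to a single bond. The side chain on C3, a methylene carrying a second ester group, is drawn alike on both sides.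

B: What name does the step go by?

A: The step drawn here, read from left to right, is a [1,5]-sigmatropic shift of an acyl group around a cyclopentadiene ring.

B: What did the forecaster make of the moving group?

A: It reasoned that a migrating ester carbon could hold the developing electron density in its carbonyl pi system. It pictured a shallow three-centre arrangement, with C5 interacting with both C8 and C9.

B: And the height of the barrier?

A: The forecaster argued that this should make a carbonyl shift easier than a methyl shift. It expected the shift to be harder than a hydrogen shift, and it concluded that the barrier would lie between those two cases.

B: What about the shape of the saddle point?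

A: The forecaster reasoned that a shift of this kind should be symmetric in its bonding, and it judged that the transition state would be central. It expected both bonds to C5 to be stretched by a similar amount, with C5-C9 slightly shorter than C5-C8.

B: Now the calculation. How high is the climb?

A: Unless something else is named, an energy here is a free energy (harmonic, 1 atm) at ωB97M-V/def2-TZVP on geometries from B3LYP-D3(BJ)/def2-SVP in the gas phase, and a barrier is counted from the reactant at its lowest located minimum. Keeping the structures of the saddle point and of the minima on both sides as B3LYP-D3(BJ)/def2-SVP gave them, the barrier in free energy (harmonic, 1 atm) above the reactant at its lowest located minimum in the gas phase is 27.1 kcal/mol at B3LYP-D3(BJ)/def2-SVP, 27.3 kcal/mol at B3LYP-D3(BJ)/def2-TZVP, 27.2 kcal/mol at M06-2X/6-311+G(d,p), 26.9 kcal/mol at M06-2X/6-31G(d) and 28.5 kcal/mol at ωB97M-V/def2-TZVP. The blind forecast of 26.0 kcal/mol for the barrier in free energy (harmonic, 1 atm) above the reactant at its lowest located minimum at ωB97M-V/def2-TZVP//B3LYP-D3(BJ)/def2-SVP in the gas phase lies 2.5 kcal/mol under the calculated value.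

B: Where do the two sides stand relative to each other?

A: They are separated by a reaction energy of -4.1 kcal/mol in free energy (harmonic, 1 atm) between the separate, relaxed molecules of the two sides at ωB97M-V/def2-TZVP//B3LYP-D3(BJ)/def2-SVP in the gas phase.

B: Does a continuum medium move the climb?

A: Going from the gas phase to the SMD (solvation model based on density) continuum model of acetonitrile at B3LYP-D3(BJ)/def2-SVP, in electronic energy, moves the barrier, counted from the reactant at its lowest located minimum, by 0.1 kcal/mol, which counts as about the same. Going from the gas phase to the SMD (solvation model based on density) continuum model of toluene at B3LYP-D3(BJ)/def2-SVP, in electronic energy, moves the barrier, counted from the reactant at its lowest located minimum, by 0.4 kcal/mol, which counts as about the same.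

B: What kind of path is it?

A: The path has a single stage. Its saddle point has a single imaginary frequency of 613i cm-1.

B: Then take the bond being made.

A: The new bond comes out as C5-C8 measuring 1.52 Å at the product end of the path. At the saddle point the calculation has C5-C8 measuring 1.86 Å at the transition state. The forecast of 2.18 Å for C5-C8 is 0.32 Å longer than the calculated value.

B: And the bond being lost?

A: It starts as C5-C9 measuring 1.54 Å at the reactant end of the path. The optimised saddle point has C5-C9 measuring 1.86 Å at the transition state. The forecast of 2.10 Å for C5-C9 is 0.24 Å longer than the calculated value. C5-C8 at the transition state, 1.86 Å, and C5-C9, 1.86 Å, are about the same.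

B: How far has each bond come in terms of bonding?

A: The charges are IAO charges and the bond orders are of Wiberg's kind, in the IAO basis, at B3LYP-D3(BJ)/def2-SVP. The saddle point carries a bond order of 0.46 for C5-C8 at the transition state and a bond order of 0.44 for C5-C9. C5-C8 has covered 47% of the way to its product bond order, and C5-C9 has covered 53% of the way to its product bond order.

B: And the ring bonds?

A: The ring in that structure has a bond order of 1.28 for C9-C3 and a bond order of 1.33 for C8-C1. Next to them stand a bond order of 1.44 for C1-C7 and a bond order of 1.41 for C7-C3.

B: How does the imaginary mode divide the stretching?

A: Of the stretching of the two forming and breaking bonds in the imaginary mode, C5-C8 makes up 49%, and of the stretching of the two forming and breaking bonds in the imaginary mode, C5-C9 makes up 51%.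

B: And the saddle point as a whole?

A: The two forming and breaking bonds have made 50% of their change in bond order on average at the transition state. The same structure shows a synchronicity of 0.94 at the transition state. The blind forecast that the transition state would be central holds: the transition state is central.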